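What changes, bond by bond, when this molecule closes its ring, and how much allowance does its barrier need?

Start with the groups on and next to the reacting atoms, as drawn: `COC[C:6](=[O:7])[N-:3][N+:4]#[C:5]c1ccccc1>>COC[c:6]1[o:7][c:5](-c2ccccc2)[n:4][n:3]1`. The step drawn here, read from left to right, is a ring closure of an N-acyl nitrile imine to a 1,3,4-oxadiazole.

Take the reactant from one end to the other. C6 is a carbonyl carbon: it bears a methoxymethyl group, holds O7 by a double bond, and is joined to N3 by a single bond. N3 carries a formal negative charge and no hydrogen. Its neighbour N4 carries a formal positive charge and is joined to C5 by a triple bond. C5 bears the phenyl group. The atoms O7, C6, N3, N4 and C5 therefore make an open chain, with O7 at one end and C5 at the other. The methoxymethyl group stands on C6, and the phenyl group stands on C5.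

Now compare the two sides of the arrow. One bond forms: C5-O7 is the new bond, and it joins the two ends of that chain. The remaining changes are changes of bond order, read here with the product's ring written in alternating double and single bonds. C6-O7 drops to a single bond. N3-C6 rises to a double bond. C5-N4 drops from a triple bond to a double bond.

The product, `COC[c:6]1[n:3][n:4][c:5](-c2ccccc2)[o:7]1`, has one new feature: a five-membered ring, in which oxygen links the two carbons and the two nitrogens stand side by side. C5 now bears the phenyl group and O7, C6 bears the methoxymethyl group and O7, and the formal charges are gone.

Electronic energies in the gas phase, barriers from the reactant at its lowest located minimum; both levels on geometries from B3LYP-D3(BJ)/def2-SVP. From B3LYP/def2-SVP to B3LYP-D3(BJ)/def2-SVP this step's barrier goes from 7.9 kcal/mol to 6.6 kcal/mol: by -1.3 kcal/mol. The 97 steps of its class computed alike show -1.1 kcal/mol in the median for that change, eight of ten between -1.2 kcal/mol and -0.8 kcal/mol: this step lies under the lower end of that span. What to allow for on a next step of this class computed alike: 0.3 kcal/mol around the barrier at B3LYP/def2-SVP with the class's median added, as in eight of ten or more of these steps. For this step the sum is 6.8 kcal/mol and the barrier at B3LYP-D3(BJ)/def2-SVP 6.6 kcal/mol: 0.2 kcal/mol apart, within the allowance; the allowance is the longer of the span's two sides, so a step beyond the span's nearer end can still lie within the allowance; without the median added the miss is 1.3 kcal/mol; this step is one of the 97 steps counted.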